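`C[C:6](C)=[N:8][NH:5][CH:2](O)[CH3:7]`

Question: how does the methyl group C7 travel from C2 to C6 in `CC(C)=NNC(C)O`, where on the path does the saddle point lie, and what does the passage cost?

Read the structures as drawn. In the labelled reactant `C[C:6](C)=[N:8][NH:5][CH:2](O)[CH3:7]`, C2 is a saturated carbon that carries a hydroxyl group, one hydrogen, the methyl carbon C7 and the nitrogen N5. N5 bears a hydrogen and is joined to N8. N8 is doubly bonded to C6, and C6 carries two methyl groups. In the product `C[C:6](C)(/[N:8]=[NH+:5]\[CH-:2]O)[CH3:7]`, C6 holds three methyl groups and a single bond to N8, the double bond is drawn between N8 and N5, N5 has a formal positive charge and C2 a formal negative one. The bond C2-C7 breaks and the bond C7-C6 forms. The reacting atoms C2, N5, N8, C6 and C7 make up a ring of five atoms at the transition state.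

What would one say from the structures alone? The forecaster reasoned that a migrating alkyl group has no cheap route here. It pictured the methyl group bridging two separated carbons as it passes over the nitrogen pair. The forecaster thought that the negative charge left on C2 would get scant support from the hydroxyl group. The forecaster judged the charge-separated product to be much less stable than the neutral reactant, so it expected a very high barrier. Since the product should lie so high, the forecaster expected a late transition state. The forecaster argued that the methyl group must detach and swing over, so C2-C7 should change before C7-C6. The forecaster assumed that nothing on the way offers a resting point, and it expected a single stage with one transition state.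

Now follow the path. Two conventions come beforehand: barriers are counted from the minimum at the reactant end of the path; unless something else is named they are given in electronic energy, in the gas phase, at B3LYP-D3(BJ)/def2-SVP. Further, the bond orders are of Wiberg's kind, in the IAO basis and the charges are IAO charges.

Look at the two carbon-carbon contacts of C7 near the start of the stretch: at 1% of the stretch of the path in which the bonds change the electronic energy at B3LYP-D3(BJ)/def2-SVP in the gas phase is 37.6 kcal/mol above the minimum at the reactant end of the path, with C7-C6 at 2.75 Å (bond order 0.01), C2-C7 at 1.78 Å (0.90).

Next, look at the same two contacts in the middle region, where C7 stands between its two partners: at 49% of that stretch the energy is 79.8 kcal/mol, with C7-C6 at 2.42 Å (bond order 0.18), C2-C7 at 2.37 Å (0.52).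

Where is the top? In the calculation, the transition state lies at 63% of the stretch of the path in which the bonds change. There, C2-C7 is further along than C7-C6 at the transition state. On the location of the saddle point, the blind forecast that the transition state would be late does not hold: judged by how far the bond changes have come, the transition state is central.

As for the sequence of the two bonds, the forecast that C2-C7 would change before C7-C6 along the path has the numbers leaning in its favour: they put C2-C7 ahead, though not by enough on every measure for a firm call.

The forecast that the path would run in one stage holds: the path runs in one stage.

How high is the passage? The path's own summit corresponds to a barrier of 84.4 kcal/mol in electronic energy above the minimum at the reactant end of the path at B3LYP-D3(BJ)/def2-SVP in the gas phase. A single-point energy on the same geometries yields a barrier of 87.6 kcal/mol in electronic energy above the minimum at the reactant end of the path at ωB97M-V/def2-TZVP//B3LYP-D3(BJ)/def2-SVP in the gas phase. Regarding the height, the blind forecast of 72.0 kcal/mol for the barrier in electronic energy above the minimum at the reactant end of the path at B3LYP-D3(BJ)/def2-SVP in the gas phase came out 12.4 kcal/mol too low.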